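What did the forecaster have? The forecaster could see the structures and the bonds that change. It could see no number from the calculation. I start from the same place. The reaction as drawn is `C[C:8](O)=[O:3].CC[CH:5]([OH:4])[CH3:6]>>CC[CH:5]=[O:4].C[C:8](O)([OH:3])[CH3:6]`. Partner A is `CC[CH:5]([CH3:6])[OH:4]`, which bears O4, C5, C6 and H4, and partner B is `C[C:8](=[O:3])O`, which bears O3 and C8.

I read the drawing. C5 carries O4, an ethyl group and the methyl carbon C6, and H4 sits on O4. C8 carries O3 as its carbonyl oxygen, a hydroxyl group and a methyl group. Two bonds form: C8-C6 and O3-H4. Two bonds break: C6-C5 and H4-O4. C5-O4 rises to a double bond, and C8-O3 drops to a single bond. The atoms C6, C5, O4, H4, O3 and C8 make up a ring of six atoms at the transition state.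

Now the forecaster's reasoning. The forecaster reasoned that the passage of H4 from O4 to O3 should be cheap. It judged that the methyl transfer would set the cost. It argued that a saturated carbon should be a poor migrating group. That carbon would need partial bonds to both C5 and C8. It would have no low-lying orbital to spread those bonds over. It could not bridge as tightly as a hydrogen would. The forecaster guessed a figure for the barrier on those grounds.

The forecaster pictured C6 roughly midway between C5 and C8. It expected C8-C6 to be long at the transition state. It expected H4 to be largely on O3 by then. O3-H4 should be stretched only modestly beyond a normal hydroxyl distance. The forecaster reasoned that the bond breaking at C6 should be as stretched as the one being made. C8 should be partly pyramidalized. C5 should be partly flattened. It concluded that the transition state would be central.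

I turn to the calculation. The path runs in one stage. The saddle point has a single imaginary frequency of 905i cm-1. In that mode, H4-O4 makes up 51% of the stretching of the four forming and breaking bonds in the imaginary mode. O3-H4 makes up 37% of the stretching of the four forming and breaking bonds in the imaginary mode. C8-C6 makes up 6% of the stretching of the four forming and breaking bonds in the imaginary mode, and C6-C5 makes up 5% of the stretching of the four forming and breaking bonds in the imaginary mode. Along the path H4-O4 and O3-H4 change together.

I go through the lengths one bond at a time. Start with the new carbon-carbon bond. I note C8-C6 at 1.54 Å at the product end of the path, then C8-C6 at 2.27 Å at the transition state. The forecast of 2.15 Å for C8-C6 is 0.12 Å shorter than the calculated value and counts as a hit.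

On to H4 and its new partner. I note O3-H4 at 0.98 Å at the product end of the path, then O3-H4 at 1.12 Å at the transition state. The forecast of 1.20 Å for O3-H4 is 0.08 Å longer than the calculated value and counts as a hit.

Two bonds break, and I take them as a pair. I write down C6-C5 at 1.53 Å at the reactant end of the path and H4-O4 at 0.97 Å. The saddle point then has C6-C5 at 2.31 Å at the transition state and H4-O4 at 1.29 Å.

By bond order is meant the Wiberg bond order in the IAO basis, by charge the IAO charge, at B3LYP-D3(BJ)/def2-SVP. How far has each bond come? The bond order of O3-H4 at the transition state, 0.51, is larger than that of C8-C6, 0.34. The bond order of C6-C5 at the transition state, 0.37, and that of H4-O4, 0.35, are about the same. The carbon-oxygen pair carries a bond order of 1.48 for C5-O4 at the transition state and a bond order of 1.31 for C8-O3. C8-C6 stands at 35% of its change in bond order, and O3-H4 stands at 60% of its change in bond order. C6-C5 stands at 63% of its change in bond order, and H4-O4 stands at 62% of its change in bond order. The four forming and breaking bonds have made 55% of their change in bond order on average, and the calculation puts a synchronicity of 0.88 at the transition state.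

Where does that put the saddle point on the path? The blind forecast that the transition state would be central holds: the transition state is central.

That settles the geometry, and I move on to the energies. Unless something else is named, an energy here is an electronic energy at ωB97M-V/def2-TZVP on geometries from B3LYP-D3(BJ)/def2-SVP in the gas phase, and a barrier is counted from the complex of the two partners. The orbitals come in here. The gap from the HOMO of partner B to the LUMO of partner A at B3LYP-D3(BJ)/def2-SVP, 8.9 eV, is larger than the gap from the HOMO of partner A to the LUMO of partner B at B3LYP-D3(BJ)/def2-SVP, 7.4 eV.

What do the partners pay to reach their shapes? The electronic distortion energy of partner A at B3LYP-D3(BJ)/def2-SVP in the gas phase, 107.9 kcal/mol, is larger than that of partner B, 15.8 kcal/mol. Next comes an electronic interaction energy of -54.4 kcal/mol between the two distorted partners at the transition state at B3LYP-D3(BJ)/def2-SVP in the gas phase.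

Across the whole step I write down an 18.7 kcal/mol reaction energy in electronic energy between the minima at the two ends of the path at ωB97M-V/def2-TZVP//B3LYP-D3(BJ)/def2-SVP in the gas phase.

One height remains. On the geometries optimised at B3LYP-D3(BJ)/def2-SVP, the saddle point's and those of the minima on both sides, the barrier in electronic energy above the complex of the two partners in the gas phase comes to 79.8 kcal/mol at B3LYP-D3(BJ)/def2-SVP, 84.3 kcal/mol at M06-2X/def2-TZVP and 85.8 kcal/mol at ωB97M-V/def2-TZVP. The blind forecast of 62.0 kcal/mol for the barrier in electronic energy above the complex of the two partners at ωB97M-V/def2-TZVP//B3LYP-D3(BJ)/def2-SVP in the gas phase lies 23.8 kcal/mol under the calculated value.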